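Let us stay at the board for a while with `C[CH:4]([CH:1]=[O:9])/[CH:5]=N\N` on the left and `C/[CH:4]=[CH:1]/[O:9]/[CH:5]=N\N` on the right. On seeing these two structures, the forecaster thought of a shift of the hydrazone carbon across a frame of three atoms. We can read the frame off the drawing. C5 is bonded to C4, C4 is bonded to the aldehyde carbon C1, and C1 carries O9. In the product C5 sits on O9. On the way C5-C4 breaks and C5-O9 forms, while C1-C4 rises to a double bond and C1-O9 drops to a single bond. C4 also bears a methyl group, and C5 keeps its double bond to nitrogen throughout.

The forecaster reasoned that C4, C1, O9 and C5 would have to close into a small ring at the saddle point. It reasoned that a thermal shift of a carbon group along such a frame would be electronically disfavoured, so the climb was expected to be costly. The forecaster argued that the nitrogen lone pairs could spread out positive charge growing on C5. In the forecaster's view this would give the shift something of an ion pair inside the ring, and that should take something off the cost. The forecaster assumed that the methyl group would help the new double bond along. As for the geometry, the forecaster judged that trading a carbonyl group for an enol ether should cost energy, so the saddle point was expected to come no sooner than the middle of the path. It reasoned that both partial bonds to C5 would be stretched and roughly balanced, and it guessed a central saddle point.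

Now we let the calculation speak, and we begin with geometry. In the starting minimum we have a C5-C4 distance of 1.52 Å at the reactant end of the path. The optimised saddle point, where the reacting atoms make a ring of four, shows a C5-C4 distance of 2.07 Å at the transition state. The forecast of 2.05 Å for C5-C4 is 0.02 Å shorter than the calculated value and counts as a hit. The other partial bond goes on the board next to it: the same structure has a C5-O9 distance of 1.83 Å, and the path ends with a C5-O9 distance of 1.37 Å at the product end of the path. For this new contact, the blind forecast of 1.95 Å for C5-O9 at the transition state is 0.12 Å longer than the calculated value and counts as a hit. The vibrational analysis at this point yields a single imaginary frequency of 757i cm-1, and the path runs in one stage.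

How far has the bonding come at that point? One convention before we write anything down: charges are IAO charges and bond orders are Wiberg bond orders in the IAO basis, at B3LYP-D3(BJ)/def2-SVP. At the saddle point we find C5-O9 with a bond order of 0.46 at the transition state and C5-C4 with a bond order of 0.41. The frame of the ring shows C1-C4 with a bond order of 1.38 and C1-O9 with a bond order of 1.41. Counted as progress, on average the two forming and breaking bonds stand at 52% of their change in bond order, and the computed measure of balance is a synchronicity of 0.87 at the transition state. On the position along the path, the blind forecast that the transition state would be central holds: the transition state is central.

That leaves the energies, and they need their convention too: the level is ωB97M-V/def2-TZVP//B3LYP-D3(BJ)/def2-SVP in the gas phase and the energies are given in electronic energy, unless something else is named; a barrier is counted from the minimum at the reactant end of the path. Between the two drawn structures the calculation places a 12.7 kcal/mol reaction energy in electronic energy between the minima at the two ends of the path at ωB97M-V/def2-TZVP//B3LYP-D3(BJ)/def2-SVP in the gas phase. For the climb to the four-atom ring we write a barrier of 72.0 kcal/mol in electronic energy above the minimum at the reactant end of the path at ωB97M-V/def2-TZVP//B3LYP-D3(BJ)/def2-SVP in the gas phase. Set against that height, the blind forecast of 45.0 kcal/mol for the barrier in electronic energy above the minimum at the reactant end of the path at ωB97M-V/def2-TZVP//B3LYP-D3(BJ)/def2-SVP in the gas phase lies 27.0 kcal/mol under the calculated value.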